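`CC(C)(c1ccco1)[C:6]#[CH:1].C[BH:4]C>>CC(C)(c1ccco1)[C:6](=[CH2:1])[B:4](C)C`

`CC(C)(CC#N)[C:6]#[CH:1].C[BH:4]C>>CC(C)(CC#N)[C:6](=[CH2:1])[B:4](C)C`

The pair shown is made of two reactions of a single class: from left to right as drawn, a hydroboration of an alkyne by a free monomeric borane, boron and hydrogen adding to one side over four centres each time.

In both the 2-furyl member and the cyanomethyl member, the left-hand side holds two separate molecules: a terminal alkyne, whose C1 carries one hydrogen and is triple-bonded to C6, and dimethylborane, in which B4 bears two methyl groups and H4. The right-hand side of each holds one molecule, an alkenylborane, with B4 on C6 and the former H4 on C1. Two bonds are new on the right-hand side, C6-B4 and C1-H4. The B4-H4 bond is gone, and C6-C1 drops to a double bond, with C1 as its methylene end. The changed group is bonded to neither C6 nor C1. C6 is attached to a saturated carbon bearing two methyl groups, and the fourth bond of that carbon goes to the group that differs. In the 2-furyl member this group is a five-membered ring of four carbons and one oxygen, joined through the ring carbon adjacent to the oxygen. In the cyanomethyl member it is a methylene carrying a cyano group. On both sides of each reaction, that one saturated carbon separates the group from C6.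

Lower means more negative or less positive, and a lower member is named only where the two differ by more than 1.0 kcal/mol; the four numbers rest on the structures optimised at B3LYP-D3(BJ)/def2-SVP; only the level changes; the reaction energies stay electronic and in the gas phase; both reaction energies are defined alike: the difference between the separate, relaxed molecules of the two sides, with the left-hand side subtracted.

The 2-furyl member has a reaction energy of -42.3 kcal/mol at B3LYP/def2-SVP, the cyanomethyl member one of -40.4 kcal/mol, so that the 2-furyl member lies 1.9 kcal/mol lower.

At B3LYP-D3(BJ)/def2-SVP the reaction energy of the 2-furyl member is -51.7 kcal/mol and that of the cyanomethyl member -49.5 kcal/mol, so that the 2-furyl member lies 2.2 kcal/mol lower.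

On paper, the cyanomethyl member's reaction forwards and the 2-furyl member's backwards add up to an exchange, whose energy is the cyanomethyl member's reaction energy less the 2-furyl member's.

Putting B3LYP-D3(BJ)/def2-SVP in place of B3LYP/def2-SVP shifts the 2-furyl member's reaction energy by -9.4 kcal/mol and the cyanomethyl member's by -9.1 kcal/mol; the difference reads +1.9 kcal/mol at B3LYP/def2-SVP and +2.2 kcal/mol at B3LYP-D3(BJ)/def2-SVP and so changes by 0.3 kcal/mol.

Within the class (75 counted pairs from 50 reactions), a pair's difference changes by a median of 0.4 kcal/mol, against 5.4 kcal/mol for a reaction energy alone, both as sizes; in eight pairs out of ten the change is 1.4 kcal/mol or less; of 52 pairs with a lower member at B3LYP/def2-SVP, that member is still the lower at B3LYP-D3(BJ)/def2-SVP in 43, the other one in 2, and the call is too close in 7; that count includes this pair.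

In the case of one more pair from this class, take the difference at B3LYP-D3(BJ)/def2-SVP to be its value at B3LYP/def2-SVP: within 1.4 kcal/mol of that value eight times out of ten; of the 52 ranked pairs the ranking survives in 43; the 0.4 kcal/mol of a difference compares with 5.4 kcal/mol for a reaction energy on its own: at least double; whether either level is right in itself, these counts do not say.

In this pair the difference changes by 0.3 kcal/mol, within the rule's 1.4 kcal/mol; at B3LYP/def2-SVP as at B3LYP-D3(BJ)/def2-SVP, the lower reaction energy belongs to the 2-furyl member.

How often such an estimate holds was counted on some computed cases of the class; for further cases it may hold less often.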